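What can I read off the two sides of this step, atom by atom?

Start with the groups around the reacting atoms in the reaction as drawn: `CCC(=O)[C:2](/[CH:1]=[N:5]/C)=[C:9](\C)[CH3:6]>>CCC(=O)/[C:2](=[CH:1]/[NH:5]C)[C:9](C)=[CH2:6]`. On the left, C6 is a methyl carbon standing on C9, and C9 carries a second methyl group as well. N5 bears a methyl group of its own. C2, the atom between C1 and C9, carries a propanoyl group, which is an ethyl ketone.

As drawn, from left to right, this step is a [1,5] sigmatropic shift of hydrogen from a methyl group, cis to the imine carbon and facing the lone pair of nitrogen, to the nitrogen of a 1-azadiene, giving a dienamine.

The molecule on the left is the azadiene: N5, C1, C2 and C9 form a chain of alternating double and single bonds, with C1-N5 as the double bond at one end and C9-C2 as the double bond at the other. C6 and N5 are the two ends of the five-atom chain C6, C9, C2, C1, N5. The molecule on the right is the dienamine, an isomer of the left-hand molecule. H6-N5 is the new bond on the product side, and H6-C6 is the bond that is gone. Along the chain, C6-C9 rises to a double bond and C2-C1 rises to a double bond. C9-C2 drops to a single bond, and C1-N5 drops to a single bond. On the right, C6 is a methylene end with two hydrogens, and N5 is an amine nitrogen that bears the former H6.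

In this class one molecule becomes another; for both reaction energies the reactant side's energy is taken off the product side's: a difference between the reactant and the product, each at its lowest located minimum; everything here is at B3LYP-D3(BJ)/def2-SVP in the gas phase, the geometries and harmonic frequencies too; each species counts as an ideal gas at 1 atm, 298.15 K. For this step the calculation gives a reaction energy of -4.4 kcal/mol in electronic energy and of -4.1 kcal/mol in free energy: its correction is +0.3 kcal/mol. The correction splits into +0.7 kcal/mol from zero-point energy and thermal enthalpy and -0.4 kcal/mol from the entropy term. Leaving the class aside and counting all 14,077 computed steps in which one molecule becomes another, none larger than 26 non-hydrogen atoms, the median of the corrections is 0.0 kcal/mol and four in five fall between -1.7 kcal/mol and +2.8 kcal/mol; for any such step of a class not counted here the electronic reaction energy stands as the estimate; margin 2.8 kcal/mol. Among 71 counted steps of this class the median correction is +1.2 kcal/mol; +0.7 kcal/mol to +2.0 kcal/mol holds four in five; this step lies under that range. On a further step of the class the estimate of the reaction energy in free energy is its electronic reaction energy plus 1.2 kcal/mol, give or take 0.8 kcal/mol, as far as that range reaches from the median; what the margin covers is the correction's spread, not the error of a reaction energy. This step by the coarser rule: -4.4 kcal/mol unchanged, against -4.1 kcal/mol from the calculation, a gap of 0.3 kcal/mol, inside that rule's margin of 2.8 kcal/mol. The class's rule yields -4.4 kcal/mol plus 1.2 kcal/mol, that is -3.2 kcal/mol, and leaves 0.9 kcal/mol to the computed -4.1 kcal/mol: outside the class's margin of 0.8 kcal/mol; of the two the rule by the count of molecules lands nearer.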